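Bonds to account for, reading `C/[C:3](O)=[C:4](\O)C[C:9](=O)[OH:6]>>C[C:3](O)([OH:6])[C:4]1(O)C[C:9]1=O`: C9-C4, C3-O6, C9-O6 and C4-C3. The class of this step gathers steps that start from one molecule, drawn from a public data set and recomputed alike, in each of which, as here, a carbon-carbon bond forms, a carbon-oxygen bond forms, a carbon-oxygen bond breaks and a carbon-carbon double bond becomes a single bond. The class takes in which changing bonds share an atom and leaves out all else in a structure; in size the members go up to 10 non-hydrogen atoms.

The reactant is an open chain of five carbons: a methyl group, C3, C4, a methylene carbon, and C9 at the other end as the carbon of a carboxylic acid. C3 and C4 are joined by a double bond and each carries a hydroxyl group, an enediol. C9 has its carbonyl oxygen and O6, the acid's hydroxyl oxygen with its hydrogen. C9-C4 forms, joining the acid carbon to the enediol carbon that stands two bonds from it through the methylene carbon. C3-O6 forms, putting the acid's hydroxyl oxygen, hydrogen still attached, on the other enediol carbon. C9-O6 breaks, and C4-C3 drops to a single bond. The product is a cyclopropanone: its new ring of three carbons holds C4, the methylene carbon and C9, with C9 as the ring ketone. C4 now bears its hydroxyl group and C3 outside the ring, and C3 bears the methyl group and two hydroxyl groups on the one carbon.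

Both barriers are electronic energies in the gas phase, counted from the minimum at the reactant end of the path, on geometries from B3LYP-D3(BJ)/def2-SVP. This step's barrier reads 81.9 kcal/mol at M06-2X/def2-TZVP and 79.6 kcal/mol at ωB97M-V/def2-TZVP, a move by -2.3 kcal/mol. The 125 steps of its class computed alike show -2.7 kcal/mol in the median for that change, eight of ten between -3.8 kcal/mol and -1.8 kcal/mol: this step lies inside that span. The barrier at ωB97M-V/def2-TZVP of a next step computed alike is estimated by its barrier at M06-2X/def2-TZVP with the class's median added, give or take 1.1 kcal/mol: eight of ten or more of the counted steps lay inside. Left as it stands, this step's 81.9 kcal/mol at M06-2X/def2-TZVP lies 2.3 kcal/mol from its barrier at ωB97M-V/def2-TZVP; once the median is added the distance is 0.4 kcal/mol (the sum: 79.2 kcal/mol): within the allowance. This step is itself among the 125 steps counted.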